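`CC(=O)[N-:4][N+:7](C)=[CH2:6].C/[CH:8]=[CH:3]/[N+](=O)[O-]`

The bonds to be made are C6-C3 and N4-C8, in the reaction `CC(=O)[N-:4][N+:7](C)=[CH2:6].C/[CH:8]=[CH:3]/[N+](=O)[O-]>>CC(=O)[N:4]1[N:7](C)[CH2:6][C@H:3]([N+](=O)[O-])[C@H:8]1C`. The step drawn here, read from left to right, is a 1,3-dipolar cycloaddition of an azomethine imine to an alkene. The two bonds that give way are double bonds as drawn, and each keeps a single bond between its atoms: C6-N7 drops to a single bond, and C3-C8 drops to a single bond. Take the azomethine imine `[CH2:6]=[N+:7](C)[N-:4]C(C)=O` as a chain of three atoms: N4, N7 and C6. N4 carries the formal negative charge and an acetyl group. N7, in the middle of the chain, carries the formal positive charge and a methyl group. C6 is the methylene end, with two hydrogens on it. The alkene `C/[CH:8]=[CH:3]/[N+](=O)[O-]` offers two carbons. C3 carries a nitro group and one hydrogen, and C8 carries a methyl group and one hydrogen; the nitro and methyl groups are drawn trans across C3-C8. The labels pair the ends: the methylene end C6 goes to the nitro-bearing carbon C3, and the negatively charged nitrogen N4 goes to the methyl-bearing carbon C8. The nitrogen-nitrogen bond stays in place through the step. What is new in the product `CC(=O)[N:4]1[C@H:8](C)[C@@H:3]([N+](=O)[O-])[CH2:6][N:7]1C` is a five-membered ring of N4, N7, C6, C3 and C8. Both ring nitrogens are neutral as drawn, and C3 and C8 are now stereocentres, drawn with a defined configuration. The transition state of this step has the exo shape.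

Gas phase, electronic energies, barriers from the complex of the two partners; the geometries come from B3LYP-D3(BJ)/def2-SVP. Counted from the separated molecules this step's barrier at B3LYP-D3(BJ)/def2-SVP is 1.4 kcal/mol: the two first bind to a complex 4.6 kcal/mol below them, and it is from that complex that the climb to the saddle point starts; so the barriers here count from it. One caution: in a basis of this size each partner borrows the other's basis functions once the two are close, which lowers the complex and the transition state by a few kcal/mol against the separated molecules (basis-set superposition). 6.0 kcal/mol at B3LYP-D3(BJ)/def2-SVP, 9.8 kcal/mol at ωB97M-V/def2-TZVP: this step's barrier moves by +3.8 kcal/mol between the two. The 133 steps of its class computed alike show +3.7 kcal/mol in the median for that change, eight of ten between +2.5 kcal/mol and +4.4 kcal/mol: this step lies inside that span. The barrier at B3LYP-D3(BJ)/def2-SVP with the class's median added came within 1.2 kcal/mol of the barrier at ωB97M-V/def2-TZVP in eight of ten or more of these steps: allow for as much on a next step of the class. This step's own sum, 9.7 kcal/mol, misses its barrier at ωB97M-V/def2-TZVP by 0.1 kcal/mol: within the allowance; without the median added the miss is 3.8 kcal/mol; this step is one of the 133 steps counted.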